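Student: How high is the barrier when the methoxy-substituted furan adds to acrylamide in this orientation, and what does the transition state look like?

Tutor: Let us begin where somebody with nothing but the drawings began. The forecaster thought at once of a cycloaddition in which the five-membered ring serves as the diene. It reasoned that the methoxy group would push electron density toward the ring carbon remote from it. It reasoned also that the amide would make the unsubstituted end of the alkene the electrophilic one. The forecaster concluded that the pairing asked about here should enjoy weaker polar help than the other orientation would. The forecaster argued further that the ring would resist giving up its cyclic stabilisation, and that bringing two molecules together should carry an entropic cost. From these thoughts it expected a barrier somewhat raised over that of the best channel.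

On geometry, the forecaster reasoned that the unsubstituted ring terminus should be the more nucleophilic one and should reach its partner carbon sooner. The terminus that carries the methoxy group was expected to be the less reactive one, so its new bond should remain the longer of the two. The forecaster judged that both distances would suit a saddle point midway along the path, so its position was guessed as central.

Now the structures themselves. To fix the names, partner A is `CO[c:3]1[cH:9][cH:5][cH:8]o1`, which bears C3, C5, C8 and C9, and partner B is `[CH2:6]=[CH:4]C(N)=O`, which bears C4 and C6. The whole step is `CO[c:3]1o[cH:8][cH:5][cH:9]1.NC(=O)[CH:4]=[CH2:6]>>CO[C@@:3]12O[C@@H:8]([CH:5]=[CH:9]1)[C@H:4](C(N)=O)[CH2:6]2`. Read from the drawings, C3-C6 forms and C8-C4 forms, which closes a new ring across the old one. C9-C5 rises to a double bond, while C3-C9 drops to a single bond, C5-C8 drops to a single bond and C6-C4 drops to a single bond. At the saddle point the reacting atoms make a ring of six, in the exo arrangement, with the amide carbonyl s-cis to the reacting double bond beside it, and the path has a single stage.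

What do the partners' orbitals say about the direction of electron flow? In the calculation the gap from the HOMO of partner A to the LUMO of partner B at B3LYP-D3(BJ)/def2-SVP, 4.5 eV, is smaller than the gap from the HOMO of partner B to the LUMO of partner A at B3LYP-D3(BJ)/def2-SVP, 7.6 eV. A convention is needed before any charge is quoted: the charges are IAO charges and the bond orders are of Wiberg's kind, in the IAO basis. At the saddle point partner A has given up 0.17 e of charge at the transition state.

Next, the height of the climb. A word on the energies: energies are given in free energy (low modes after Grimme, 1 M) at B3LYP-D3(BJ)/def2-SVP in the gas phase, unless something else is named, and a barrier is counted from the separated molecules. The optimised saddle point, marked by a single imaginary frequency of 525i cm-1, stands at a barrier of 27.3 kcal/mol in free energy (low modes after Grimme, 1 M) above the separated molecules at B3LYP-D3(BJ)/def2-SVP in the gas phase. Set against that number, the blind forecast of 28.0 kcal/mol for the barrier in free energy (low modes after Grimme, 1 M) above the separated molecules at B3LYP-D3(BJ)/def2-SVP in the gas phase lies 0.7 kcal/mol over the calculated value and counts as a hit.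

Then the two new bonds, one at a time. The bond at the methoxy-bearing carbon shows a C3-C6 distance of 2.03 Å at the transition state. The forecast of 2.32 Å for C3-C6 is 0.29 Å longer than the calculated value. For the other bond the computed geometry has a C8-C4 distance of 2.19 Å. Here the forecast of 2.20 Å for C8-C4 is 0.01 Å longer than the calculated value and counts as a hit. But the guess that C8-C4 would lead and C3-C6 remain the longer bond does not hold: C3-C6 is the shorter.

Finally, how far along the path does this saddle point stand? Counted in bond order, C3-C6 stands at 49% of its change in bond order, and C8-C4 stands at 41% of its change in bond order. Across the pair, the two forming bonds have made 45% of their change in bond order on average. As to where that places the saddle point, the blind forecast that the transition state would be central holds: the transition state is central.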